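In `C[C:9](=O)[O:6][C:3](=O)[OH:5]>>C[C:9](=O)[OH:5].O=[C:3]=[O:6]`, which bonds have to be made and broken among the labelled atoms, and what barrier does the step have? A class here gathers steps in which the same bonds change; in this step a carbon-oxygen bond forms, two carbon-oxygen bonds break and a carbon-oxygen single bond becomes a double bond; its fellow members are steps that start from one molecule, from two public data sets, recomputed here. The class takes in which changing bonds share an atom and leaves out all else in a structure; in size the members go up to 10 non-hydrogen atoms.

C9-O5 is the bond to be made, while C9-O6 and C3-O5 are the bonds to be broken, and C3-O6 rises to a double bond. The reactant is a mixed anhydride, in which an acetyl group and a hydroxycarbonyl group share the bridging oxygen O6. C9 is the acetyl carbon: it bears a methyl group and a doubly bonded oxygen, and it is singly bonded to O6. C3 is the carbonyl carbon of the hydroxycarbonyl group: it bears a doubly bonded oxygen and is singly bonded to both O6 and O5. O5 is the hydroxyl oxygen and carries the one hydrogen attached to an oxygen in the molecule. No atom in the reactant has a formal charge. C9, O6, C3 and O5 are the reacting atoms, and at the saddle point they form a ring of four atoms. One molecule gives two: in acetic acid, the new bond joins C9 to the hydroxyl oxygen O5, and in carbon dioxide, C3 bears two doubly bonded oxygens, one of them O6.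

One level throughout, B3LYP-D3(BJ)/def2-SVP, geometries and harmonic frequencies included; 298.15 K, an ideal gas at 1 atm; in this class one molecule passes through the saddle point; each barrier is taken from the minimum at the reactant end of the path. A free energy of activation holds more than the electronic barrier: the changes in zero-point energy and thermal enthalpy, and the entropy change times minus the temperature. -0.8 kcal/mol: that is the correction of this step, whose barrier is 36.7 kcal/mol in electronic energy and 35.9 kcal/mol in free energy. Four in five of 110 counted steps of the class show a correction from -3.4 kcal/mol to -0.9 kcal/mol, median -2.1 kcal/mol; this step's correction lies over that range. To estimate a further step of this class, take 2.1 kcal/mol off its electronic barrier and expect to be within 1.3 kcal/mol, as for at least four in five counted steps. Here: 34.6 kcal/mol with the median correction, 35.9 kcal/mol by the calculation: 1.3 kcal/mol apart, inside the margin; the margin is the longer of that range's two sides from the median, so a step beyond the end nearer the median can still lie inside it.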